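Look at the reactant with me, `[H]/[O+:5]=[C-:6]\[CH:3](C(N)=O)[C:4](=C)N`, and start where the forecaster started. The forecaster thought at once of a shift of a neighbouring group onto a carbon that carries a lone pair. C6 is that carbon: it is drawn with a formal negative charge next to a positively charged O5, and it is bonded to C3. C3 in turn bears the amide group and C4, and C4 carries an amino group and a terminal methylene. What has to happen to reach `C=[C:4](N)/[C:6]([OH:5])=[CH:3]/C(N)=O`? C6-C4 forms and C4-C3 breaks, while C6 and C3 stay joined throughout.

How did the forecast go from there? The forecaster pictured C4 bridging over its two neighbours on the way across. It reasoned that an unsaturated migrating group with an amino group on it would move easily. It also reasoned that donation from the oxygen into C6 would make the shift somewhat harder. Weighing the two, the forecaster expected the climb to be an easy one. The forecaster argued further that the product would lie very low in energy, so the transition state should come early. The old link was therefore expected to be only moderately stretched, and the new one was expected to be still long.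

Now to the computed saddle point, geometry first. It has a single imaginary frequency of 560i cm-1, and three of the four labelled atoms, C3, C4 and C6, form a ring there. How long is the new link? The optimised structure shows a C6-C4 distance of 1.75 Å at the transition state, against a C6-C4 distance of 1.49 Å at the product end of the path. On that distance, the blind forecast of 2.15 Å for C6-C4 at the transition state is 0.40 Å longer than the calculated value. And the link that is being given up? It starts from a C4-C3 distance of 1.53 Å at the reactant end of the path and reaches a C4-C3 distance of 1.76 Å at the transition state. The forecast of 1.85 Å for C4-C3 is 0.09 Å longer than the calculated value and counts as a hit.

Distances are one way of asking how far C4 has travelled; bond orders are another. A word on definitions: bond orders are Wiberg bond orders in the IAO basis and charges are IAO charges, at B3LYP-D3(BJ)/def2-SVP. At the saddle point you find a C6-C4 bond order of 0.58 at the transition state and a C4-C3 bond order of 0.59. Measured against the change that each bond has to go through, C6-C4 has covered 57% of the way to its product bond order, and C4-C3 has covered 40% of the way to its product bond order. In the calculation, on average the two forming and breaking bonds stand at 48% of their change in bond order. Where does that place the saddle point along the path? The blind forecast that the transition state would be early does not hold: the saddle point is central.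

What remains is the energy, and you need the convention before you hear a value: unless something else is named, an energy here is an electronic energy at ωB97M-V/def2-TZVP on geometries from B3LYP-D3(BJ)/def2-SVP in the gas phase, and a barrier is counted from the minimum at the reactant end of the path. From one end of the path to the other the calculation gives a -51.5 kcal/mol reaction energy in electronic energy between the minima at the two ends of the path at ωB97M-V/def2-TZVP//B3LYP-D3(BJ)/def2-SVP in the gas phase. How high is the climb that comes before it? You have three functionals to look at. One of them yields a 33.6 kcal/mol barrier in electronic energy above the minimum at the reactant end of the path at B3LYP-D3(BJ)/def2-SVP in the gas phase. A second yields a 32.7 kcal/mol barrier in electronic energy above the minimum at the reactant end of the path at M06-2X/def2-TZVP//B3LYP-D3(BJ)/def2-SVP in the gas phase. The third, on the same geometries, yields a 34.9 kcal/mol barrier in electronic energy above the minimum at the reactant end of the path at ωB97M-V/def2-TZVP//B3LYP-D3(BJ)/def2-SVP in the gas phase. For this last quantity, the blind forecast of 16.0 kcal/mol for the barrier in electronic energy above the minimum at the reactant end of the path at ωB97M-V/def2-TZVP//B3LYP-D3(BJ)/def2-SVP in the gas phase lies 18.9 kcal/mol under the calculated value.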